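The reaction as drawn is `C(/[CH:3]=[CH:1]/c1c(-c2cc3c(cc2)cnn3C)cncc1)(NC)=O.C1[CH:7]=[CH:6][CH:4]=[CH:8]1>>c1(cc2n(C)ncc2cc1)-c1c([C@@H:1]2[C@H:3]([C@H:7]3C[C@@H:8]2[CH:4]=[CH:6]3)C(=O)NC)ccnc1`. In the substrate, the trans alkene C3-C1 carries an amide group with a methyl on nitrogen at C3 and a pyridine ring at C1. The ring carbon next to that attachment bears a fused bicyclic aryl group with a methyl on nitrogen. In the cyclopentadiene, C8 and C7 are the diene termini, and a methylene group joins them. In the product, C1 is bonded to C8 and C3 to C7, a ring closes, and the methylene group bridges C8 and C7. C1-C8 and C3-C7 form. C3-C1, C8-C4 and C6-C7 drop to single bonds, and C4-C6 turns into a double bond. Read left to right, the step is a Diels-Alder reaction.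

The forecaster was given the drawings, the bonds that change, the method and the questions, but no number. The forecaster reasoned that both new bonds would develop in one step. The forecaster judged the cyclopentadiene to be a very reactive locked cis diene, which should favour a low barrier. The forecaster judged the alkene to be less activated. The amide was thought to be a weak acceptor because its nitrogen would feed electrons into the carbonyl. The electron-poor pyridine ring should add some activation, while its ortho aryl group should twist the system. Dispersion contact between the large aromatic substituent and the diene should also help. From this balance the forecaster inferred a value for the barrier.

For the new bonds, the forecaster argued that the two acceptors would pull in opposite directions. The amide would make C1 the electrophilic end, and the pyridine ring would make C3 electrophilic, so the asynchronicity should be modest. The aryl group on C1 should obstruct approach there, and the ring should stabilise charge or radical character at C1. C3 was thought to be less obstructed, and the pyridine ring should favour attack at it. The forecaster therefore expected C3-C7 to be the shorter bond and C1-C8 the longer.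

A neural network potential named OrbMol v2 produced both energies and geometries. The potential was trained to match ωB97M-V/def2-TZVPD. A small network taught on similar steps at the potential's target DFT level corrected geometries and energies alike. The zero is the isolated molecules, with gas-phase electronic energy. The step as drawn comes with a reaction energy of -28.7 kcal/mol between the separated, relaxed molecules of both sides. For the climb to the saddle point, the computation gives a barrier that comes to 12.9 kcal/mol. The blind forecast of 14.0 kcal/mol for the barrier lies 1.1 kcal/mol over the calculated value. The barrier belongs to a single initial conformer.

Now the bonds in the saddle-point structure. Charges and Wiberg bond orders stem from GFN2-xTB. The new bonds carry a bond order of 0.28 for C1-C8 at the saddle and a bond order of 0.36 for C3-C7. Within the cyclopentadiene stand a bond order of 1.48 for C8-C4, a bond order of 1.40 for C4-C6 and a bond order of 1.44 for C6-C7. The alkene unit of the substrate has a bond order of 1.44 for C3-C1.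

Next come the distances. The product has C3-C7 at 1.56 Å in the path's last minimum, and the saddle point has C3-C7 of length 2.13 Å at the saddle point. The forecast of 2.17 Å for C3-C7 is 0.04 Å longer than the calculated value. The other new bond appears in the product with C1-C8 measuring 1.57 Å at the end of the path, and the saddle point has C1-C8 at 2.27 Å in the transition structure. The guess of 2.28 Å for C1-C8 is 0.01 Å longer than the calculated value. The carbonyl group on the alkene lies away from the diene (exo), and the other approach is not told here.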